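`CO[C:6]([CH:5]=[CH2:3])=[CH2:8].NC(=O)[CH:7]=[CH2:2]`

The question is what the two molecules of this step become, which bonds between labelled atoms are new on the product side, and which are gone.

A methoxy group sits on C6 of `CO[C:6]([CH:5]=[CH2:3])=[CH2:8]`, next to the reacting atom C8. A carbamoyl group sits directly on the reacting atom C7 of `NC(=O)[CH:7]=[CH2:2]`, and the product side is `CO[C:6]1=[CH:5][CH2:3][CH2:2][C@H:7](C(N)=O)[CH2:8]1`. The step drawn here, read from left to right, is a Diels-Alder reaction.

The left side holds two molecules. One is an open chain of four carbons, with the double bonds C3-C5 and C6-C8 joined through the single bond C5-C6; this is the diene, and C3 and C8 are its methylene ends. The other carries the double bond C2-C7: C2 is a methylene end, and C7 bears one hydrogen beside the carbamoyl group. The right side is one molecule, with a ring of six carbons in the order C6, C5, C3, C2, C7, C8. Two bonds form: C3-C2 joins one end of the diene to the methylene end of the other molecule, and C8-C7 joins the other end of the diene to the carbon bearing the carbamoyl group. C3-C5, C6-C8 and C2-C7 each drop to a single bond. C5-C6 rises to a double bond, the one double bond of the ring. C3, C2 and C8 are ring methylene groups on the product side, and C7 is drawn as a stereocentre.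

All energies are electronic energies in the gas phase; reaction energies are differences between the separate, relaxed molecules of the two sides; only the level of the energy changes: the geometries are those of B3LYP-D3(BJ)/def2-SVP. This step's reaction energy is -39.7 kcal/mol at B3LYP/def2-SVP and -46.7 kcal/mol at B3LYP-D3(BJ)/def2-SVP: the reaction energy shifts by -7.0 kcal/mol. In this class, with 4,069 steps counted, the same change of level shifts the reaction energy by -9.3 kcal/mol in the median, by -11.3 kcal/mol to -7.7 kcal/mol in eight of ten; this step is among those counted and lies over that span. For a further step of this class, the reaction energy at B3LYP-D3(BJ)/def2-SVP is estimated as the one at B3LYP/def2-SVP less 9.3 kcal/mol, give or take 2.0 kcal/mol, as far as that span reaches from the median; the margin is on the shift between the two levels alone, not on how accurate either level is. Applied to this step, the rule turns -39.7 kcal/mol into -49.0 kcal/mol (less 9.3 kcal/mol), against -46.7 kcal/mol at B3LYP-D3(BJ)/def2-SVP, 2.3 kcal/mol away, outside the margin.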